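`[CH:4]#[N+:5][NH-:6].C/[CH:8]=[CH:3]\CO>>C[C@H:8]1[CH:4]=[N:5][NH:6][C@H:3]1CO`

`[CH:4]#[N+:5][NH-:6].C/[CH:8]=[CH:3]\C#N>>C[C@H:8]1[CH:4]=[N:5][NH:6][C@H:3]1C#N`

As drawn, from left to right, either reaction is a 1,3-dipolar cycloaddition of a nitrile imine to an alkene.

The single change between the two structures lies on C3: the hydroxymethyl member carries a hydroxymethyl group there, the cyano member a cyano group. Both members start from the same dipole, a nitrile imine with a hydrogen on C4, a triple bond from C4 to N5, a formal positive charge on N5 and a formal negative charge on N6, which also bears a hydrogen. The alkene partner has a double bond between C8 and C3, with a methyl group on C8. In both reactions two bonds form, C4-C8 and N6-C3, and no bond breaks outright, so the changed group sits on an atom that gains a bond. C8-C3 drops to a single bond, and C4-N5 becomes a double bond. Each product is an uncharged five-membered ring of C3, C8, C4, N5 and N6, with a hydrogen on N6.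

Both levels are asked on one set of geometries, optimised at B3LYP-D3(BJ)/def2-SVP; the zero of both barriers is the separated molecules; the barriers are told in electronic energy, in the gas phase; at 1.0 kcal/mol or less a gap counts as too close to call. At M06-2X/def2-TZVP the calculation gives 6.3 kcal/mol for the hydroxymethyl member and 7.0 kcal/mol for the cyano member; the gap, 0.7 kcal/mol, is too close to call. At ωB97M-V/def2-TZVP, the hydroxymethyl member has a barrier of 5.2 kcal/mol and the cyano member one of 6.3 kcal/mol, a gap of 1.1 kcal/mol with the hydroxymethyl member as the lower. Set against M06-2X/def2-TZVP, ωB97M-V/def2-TZVP moves the hydroxymethyl member's barrier by -1.1 kcal/mol and the cyano member's by -0.7 kcal/mol; the cyano member's barrier less the hydroxymethyl member's makes a gap of +0.7 kcal/mol before the change and of +1.1 kcal/mol after, a move of 0.4 kcal/mol. For the 115 pairs counted in this class, which 134 reactions make up, a single barrier moves by a median of 1.4 kcal/mol, the gap of a pair by a median of 0.2 kcal/mol, signs left aside; eight of ten gaps keep within 0.4 kcal/mol; where the gap is called at M06-2X/def2-TZVP, in 83 pairs, the order holds at ωB97M-V/def2-TZVP in 81, turns in none and is too close to call in 2; the count holds this pair too. Turning to a further pair of the class, what the gap is at M06-2X/def2-TZVP serves as the estimate at ωB97M-V/def2-TZVP, and 0.4 kcal/mol is what eight of ten keep within; against a gap's 0.2 kcal/mol, a barrier's own median move is 1.4 kcal/mol: twice as much or more; none of these numbers says how accurate either level is. This pair's own move of the gap, 0.4 kcal/mol, lies within the 0.4 kcal/mol of eight in ten; the order of the two is too close to call at M06-2X/def2-TZVP and called at ωB97M-V/def2-TZVP, with the hydroxymethyl member the lower.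

How often such an estimate holds was counted on some computed cases of the class; for further cases it may hold less often.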